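`O=C[C:1]1=[C:6](Cl)[C@H:2]2CC[C@@H:4]1[C:5]2=[O:8]`

A formyl group sits on C1 and a chlorine on C6, and these two carbons share the ring double bond of the reactant. C2 and C4, each with one hydrogen, are the two carbons bonded to the ketone carbon C5. The step is drawn as `O=C[C:1]1=[C:6](Cl)[C@H:2]2CC[C@@H:4]1[C:5]2=[O:8]>>O=C[C:1]1=[CH:4]CC[CH:2]=[C:6]1Cl.[C-:5]#[O+:8]`.

As drawn, from left to right, this step is a cheletropic loss of carbon monoxide from a cyclic ketone to a diene.

What are the molecules on the two sides? The reactant, `O=C[C:1]1=[C:6](Cl)[C@H:2]2CC[C@@H:4]1[C:5]2=[O:8]`, is a bicyclic ketone: a six-membered carbon ring spanned by a bridge of a single carbonyl carbon. The product side has two molecules. One is the diene `O=CC1=CCCC=C1Cl`, a six-membered carbon ring with two double bonds. The other is `[C-:5]#[O+:8]`, carbon monoxide, made up of C5 and O8.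

Which bonds are gone, and which are new? Two bonds break, C2-C5 and C4-C5, and both end at C5. No bond forms between atoms that are unbonded in the reactant. C2-C6 rises to a double bond, and C1-C4 rises to a double bond. C1-C6 drops to a single bond, and it links the two double bonds of the diene. C5-O8 is drawn double in the ketone and triple in carbon monoxide.

Are the two breaking bonds alike as drawn? They differ in what stands next to them: C2 is bonded to the chlorine-bearing C6, and C4 to the formyl-bearing C1. Both C2 and C4 are stereocentres in the reactant, and neither is one in the diene.

For both reaction energies the reactant side's energy is taken off the product side's: a difference between the separate, relaxed molecules of the two sides; the level is B3LYP-D3(BJ)/def2-SVP in the gas phase, for geometries and harmonic frequencies too; the class is one in which one molecule becomes two; free energies are for ideal gases at 298.15 K, each species at 1 atm. This step's reaction energy: 12.5 kcal/mol in electronic energy, -2.6 kcal/mol in free energy; the correction is -15.1 kcal/mol. One molecule ends as two, so vibration has turned into free motion: the entropy term alone comes to -12.3 kcal/mol; the remaining -2.8 kcal/mol of the correction comes from zero-point energy and thermal enthalpy. Class aside, over 8,144 computed steps in which one molecule becomes two, none larger than 24 non-hydrogen atoms, the middle one of the corrections is -15.1 kcal/mol; four in five stay between -17.1 kcal/mol and -13.3 kcal/mol; without a class to go by, the estimate is the electronic reaction energy less 15.1 kcal/mol, give or take 2.0 kcal/mol. The margin is too narrow for some kinds of splitting, though, which take off about 18 kcal/mol. Within the class, over 454 counted steps, the correction has its median at -14.8 kcal/mol; -15.3 kcal/mol to -14.1 kcal/mol holds four of five; the step told here stands inside that range. For a further step of the class: take 14.8 kcal/mol off its electronic reaction energy to obtain the one in free energy; margin 0.7 kcal/mol, as far as that range reaches from the median; what the margin covers is the correction's spread, not the error of a reaction energy. For this step the coarser estimate, -2.6 kcal/mol, meets the computed value to the tenth. By the class's median, 12.5 kcal/mol less 14.8 kcal/mol, the estimate for this step is -2.3 kcal/mol: a gap of 0.3 kcal/mol to the computed -2.6 kcal/mol, inside the class's margin of 0.7 kcal/mol; of the two the rule by the count of molecules lands nearer.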